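`C[N:8]1[C:5](=O)[CH2:4][C@H:6]1C=O`

Put your finger on two bonds, C4-C5 and C6-N8, in this reaction: `C[N:8]1[C:5](=O)[CH2:4][C@H:6]1C=O>>C[N:8]=[C:5]=O.O=C[CH:6]=[CH2:4]`. The step drawn here, read from left to right, is a [2+2] cycloreversion of a beta-lactam to an alkene and an isocyanate. What do you have on the left? One molecule, `C[N:8]1[C:5](=O)[CH2:4][C@H:6]1C=O`, a four-membered ring that holds an amide group. What becomes of your two bonds? C4-C5 breaks and C6-N8 breaks, and one molecule opens into two. Is a bond made between atoms that were apart? None is: C4-C6 rises to a double bond and N8-C5 rises to a double bond, and each of these pairs is already joined in the reactant. What do you have on the right? There is `C[N:8]=[C:5]=O`, the isocyanate, which holds N8 and C5, and `[CH2:4]=[CH:6]C=O`, the alkene, which holds C4 and C6. And what sits at the reacting atoms? N8 carries a methyl group, C5 carries its carbonyl oxygen, and C4 is a methylene carbon. C6 bears a formyl group and is the stereocentre of the reactant; the alkene has no stereocentre. Both reaction energies are differences between the separate, relaxed molecules of the two sides, product side less reactant side; in this class one molecule becomes two; geometries, harmonic frequencies and energies are all computed at B3LYP-D3(BJ)/def2-SVP in the gas phase; free energies are for ideal gases at 298.15 K, each species at 1 atm. For this step the calculation gives a reaction energy of 15.1 kcal/mol in electronic energy and of -1.6 kcal/mol in free energy: its correction is -16.7 kcal/mol. By itself the entropy term is -14.2 kcal/mol: each of the two products has translation and rotation of its own, where the one reactant had a single share; the remaining -2.5 kcal/mol of the correction comes from zero-point energy and thermal enthalpy. Across all classes, over 8,144 computed steps in which one molecule becomes two (none larger than 24 non-hydrogen atoms), the median of the corrections is -15.1 kcal/mol and four in five fall between -17.1 kcal/mol and -13.3 kcal/mol; for a step whose class is not counted, that gives: electronic reaction energy less 15.1 kcal/mol, margin 2.0 kcal/mol. The margin is too narrow for some kinds of splitting, though, which take off about 18 kcal/mol. Among 46 counted steps of this class the median correction is -16.8 kcal/mol; -17.9 kcal/mol to -16.2 kcal/mol holds four in five; the step told here stands inside that range. On a further step of the class the estimate of the reaction energy in free energy is its electronic reaction energy less 16.8 kcal/mol, give or take 1.1 kcal/mol (how far that range reaches from its median); it is the correction's spread that the margin measures: how accurate the reaction energy is at this level is another matter. For this step the count of molecules alone leads to 0.0 kcal/mol, the calculation to -1.6 kcal/mol: a gap of 1.6 kcal/mol, inside the count's margin of 2.0 kcal/mol. The class's rule, worked likewise: 15.1 kcal/mol less 16.8 kcal/mol gives -1.7 kcal/mol, 0.1 kcal/mol from the computed -1.6 kcal/mol, inside the class's margin of 1.1 kcal/mol; here the class's rule comes nearer.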